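Read the reactant `[H]/N=C(N)/[N:5]=[C:3](\N)[C:6](=C)C` from its middle. C3 is a carbon with three neighbours: it is double-bonded to N5, it bears an amino group, and it is joined to C6. C6 is the inner carbon of an isopropenyl group, carrying a methyl group and a terminal methylene. On its other side N5 is tied to the carbon of an amidine unit that has one amino group and one imino group.

In the product `[H]/N=C(\N)[N:5]([C:6](=C)C)[C-:3]=[NH2+]` the isopropenyl group sits on N5. So C6-N5 forms and C3-C6 breaks. C3 is left with two neighbours only, N5 and its own nitrogen, and is drawn with a formal negative charge next to a positively charged nitrogen. C6 moves from one atom to the atom next door, so C3, N5 and C6 make a ring of three atoms at the transition state.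

Three questions are open. How high is the climb? Where on the path does the transition state lie? Do the two bonds at C6 change side by side, or one after the other?

Two conventions are needed to follow the path. On words: by bond order is meant the Wiberg bond order in the IAO basis, by charge the IAO charge. On energies: unless something else is named, an energy here is an electronic energy at B3LYP-D3(BJ)/def2-SVP in the gas phase, and a barrier is counted from the minimum at the reactant end of the path.

The place to look is C6 and its two partners, N5 on one side and C3 on the other. How close has C6 come to N5 on the way up, and how does its old bond to C3 stand there? The calculation finds that 26% into the stretch of the path in which the bonds change, the electronic energy at B3LYP-D3(BJ)/def2-SVP in the gas phase stands at 67.0 kcal/mol above the minimum at the reactant end of the path; C6-N5 is 1.83 Å long (bond order 0.30), C3-C6 is 1.53 Å long (0.92).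

Next comes the top itself, and with it the question of its position. According to the calculation, the transition state comes at 45% of the stretch of the path in which the bonds change.

How high is that top? The calculation gives a barrier of 74.2 kcal/mol in electronic energy above the minimum at the reactant end of the path at B3LYP-D3(BJ)/def2-SVP in the gas phase. On the same geometries a second method gives a barrier of 74.9 kcal/mol in electronic energy above the minimum at the reactant end of the path at ωB97M-V/def2-TZVP//B3LYP-D3(BJ)/def2-SVP in the gas phase.

With the height known, the sequence of the two bonds can be asked. Which of them is the one that trails? The calculation shows that along the path C3-C6 lags behind C6-N5.

What remains is the far end of the stretch. There the thing to look at is again C6: its distance to its new partner N5, its distance to the carbon it has left, and the energy at which the molecule stands. At that end, 98% into the stretch of the path in which the bonds change, the electronic energy at B3LYP-D3(BJ)/def2-SVP in the gas phase stands at 58.1 kcal/mol above the minimum at the reactant end of the path; C6-N5 is 1.46 Å long (bond order 0.96), C3-C6 is 2.11 Å long (0.10).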